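I read the drawing: `C/[N:1]=[N+:6](\C)[N-:5]c1cccc(F)c1.C[C:9]#[CH:2]>>C[N:1]1[N:6](C)[N:5](c2cccc(F)c2)[C:9](C)=[CH:2]1`. N1 carries a methyl group. N6 carries a methyl group and the positive charge. N5 carries the fluorophenyl ring and the negative charge. On the other partner, C9 carries a methyl group and C2 carries a hydrogen. Now I commit to the bonds. N1-C2 forms, and N5-C9 forms. N1-N6 drops to a single bond. C2-C9 is drawn triple on the left and double on the right. N1, N6, N5, C9 and C2 close into a ring of five atoms.

The step drawn here, read from left to right, is a 1,3-dipolar cycloaddition of an azimine to an alkyne.

How high should the climb be? The forecaster reasoned that a high-energy dipole like this should react readily with an unactivated alkyne. It expected the fluoroaryl group to spread the negative charge and add to the barrier. The forecaster judged these two effects against each other to reach its figure.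

How far down should the step go? The forecaster reasoned that a high-energy dipole should release much energy on closing to a ring. It expected repulsion among the lone pairs of the three adjacent nitrogens to give part of that back.

Now I need an energy. Barriers are counted from the separated molecules; unless something else is named they are given in electronic energy, in the gas phase, at ωB97M-V/def2-TZVP//B3LYP-D3(BJ)/def2-SVP. The calculation finds a barrier in electronic energy above the separated molecules at ωB97M-V/def2-TZVP//B3LYP-D3(BJ)/def2-SVP in the gas phase that comes to 16.3 kcal/mol. On that height, the blind forecast of 15.0 kcal/mol for the barrier in electronic energy above the separated molecules at ωB97M-V/def2-TZVP//B3LYP-D3(BJ)/def2-SVP in the gas phase lies 1.3 kcal/mol under the calculated value and counts as a hit.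

Next I move the starting point. The two partners can sit together as a complex, and I count from there. That count gives a barrier in electronic energy above the complex of the two partners at ωB97M-V/def2-TZVP//B3LYP-D3(BJ)/def2-SVP in the gas phase that comes to 24.4 kcal/mol. I also want the gap between the two zeros at the geometry's own level. Counted from the complex of the two partners the barrier in electronic energy at B3LYP-D3(BJ)/def2-SVP in the gas phase is 10.1 kcal/mol higher than counted from the separated molecules. One caution: in a basis of this size each partner borrows the other's basis functions once the two are close, which lowers the complex and the transition state by a few kcal/mol against the separated molecules (basis-set superposition).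

I turn to the level of theory and keep the geometries. On the geometries optimised at B3LYP-D3(BJ)/def2-SVP, the saddle point's and those of the minima on both sides, the barrier in electronic energy above the separated molecules in the gas phase comes to 11.7 kcal/mol at B3LYP-D3(BJ)/def2-SVP, 16.2 kcal/mol at B3LYP-D3(BJ)/def2-TZVP, 14.2 kcal/mol at PBE0-D3(BJ)/def2-TZVP, 18.2 kcal/mol at ωB97X-D/def2-TZVP and 16.3 kcal/mol at ωB97M-V/def2-TZVP. Now I take the shifts one at a time. I begin with the basis: in electronic energy in the gas phase, the change from B3LYP-D3(BJ)/def2-SVP to B3LYP-D3(BJ)/def2-TZVP//B3LYP-D3(BJ)/def2-SVP raises the barrier, counted from the separated molecules, by 4.5 kcal/mol. I go on to a second functional: in electronic energy in the gas phase, the change from B3LYP-D3(BJ)/def2-SVP to PBE0-D3(BJ)/def2-TZVP//B3LYP-D3(BJ)/def2-SVP raises the barrier, counted from the separated molecules, by 2.5 kcal/mol. I finish with a third: in electronic energy in the gas phase, the change from B3LYP-D3(BJ)/def2-SVP to ωB97X-D/def2-TZVP//B3LYP-D3(BJ)/def2-SVP raises the barrier, counted from the separated molecules, by 6.5 kcal/mol.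

Last, I ask where the step leads. The path ends with a reaction energy of -49.2 kcal/mol in electronic energy between the minima at the two ends of the path at ωB97M-V/def2-TZVP//B3LYP-D3(BJ)/def2-SVP in the gas phase. The geometry's own level gives a reaction energy of -47.3 kcal/mol in electronic energy between the minima at the two ends of the path at B3LYP-D3(BJ)/def2-SVP in the gas phase. The separated molecules give a reaction energy of -63.9 kcal/mol in electronic energy between the separate, relaxed molecules of the two sides at ωB97M-V/def2-TZVP//B3LYP-D3(BJ)/def2-SVP in the gas phase. The blind forecast of -42.0 kcal/mol for the reaction energy in electronic energy between the separate, relaxed molecules of the two sides at ωB97M-V/def2-TZVP//B3LYP-D3(BJ)/def2-SVP in the gas phase lies 21.9 kcal/mol over the calculated value.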